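Take nothing on trust; start from what is drawn. The reaction, read from the reactant end of the path, is `CN(C)[C:9](=[S:5])[O:4][CH2:7]/[CH:1]=[CH:2]/C#N>>CN(C)[C:9]([S:5][C@@H:2](C#N)[CH:1]=[CH2:7])=[O:4]`. The step drawn here, read from left to right, is a [3,3] rearrangement of an O-allylic thiono compound to the S-allylic thiolo compound, drawn as one step.

Look at the left side. C9 carries the dimethylamino group, a double bond to S5 and a single bond to O4. O4 is tied to the methylene carbon C7, C7 to C1, and C1 is double-bonded to C2, which carries the cyano group. S5 and C2 share no bond here. Count the chain: S5, C9, O4, C7, C1, C2, six atoms, with S5 and C2 at its two ends.

Now the right side. S5-C2 forms and O4-C7 breaks. C9-O4 rises to a double bond, and so does C7-C1. S5-C9 drops to a single bond, and so does C1-C2. C2 now carries S5, the cyano group and the vinyl unit made of C1 and C7.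

That is the drawing. What does the calculation make of it? Any number needs its terms stated. What follows is electronic energy at B3LYP-D3(BJ)/def2-SVP in the gas phase, with each barrier counted from the minimum at the reactant end of the path, wherever nothing else is named. For the bonds, by bond order is meant the Wiberg bond order in the IAO basis.

How far apart are S5 and C2 at the opening point of the stretch, and how long is O4-C7? 2% of the way along the stretch of the path in which the bonds change, the electronic energy at B3LYP-D3(BJ)/def2-SVP in the gas phase lies 19.4 kcal/mol above the minimum at the reactant end of the path; S5-C2 measures 2.75 Å (bond order 0.06), O4-C7 measures 1.49 Å (0.86).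

Where does the transition state lie? The transition state lies at 35% of the stretch of the path in which the bonds change. And how high does it stand? The climb comes out as a 30.0 kcal/mol barrier at B3LYP-D3(BJ)/def2-SVP in the gas phase, in electronic energy, above the minimum at the reactant end of the path. Beside it stands a 36.6 kcal/mol barrier at ωB97M-V/def2-TZVP//B3LYP-D3(BJ)/def2-SVP in the gas phase, in electronic energy, above the minimum at the reactant end of the path. At the transition state the reacting atoms form a ring of six atoms, a chair.

Is that saddle point early or late? Early or late is judged here by the bond orders: on average the two forming and breaking bonds have come 44% of their way at the transition state (early under 40%, late over 60%), which makes it central; the place on the way, in per cent of the stretch, is a second measure. The path has a single stage.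

Past the saddle point, how do S5-C2 and O4-C7 stand? 50% of the way along the stretch of the path in which the bonds change, the electronic energy at B3LYP-D3(BJ)/def2-SVP in the gas phase lies 28.0 kcal/mol above the minimum at the reactant end of the path; S5-C2 measures 2.45 Å (bond order 0.49), O4-C7 measures 2.09 Å (0.21). At 50% of that stretch the path is not yet at its end: the energy there lies 33.6 kcal/mol above the minimum at the product end of the path. The calculation gives a -5.6 kcal/mol reaction energy at B3LYP-D3(BJ)/def2-SVP in the gas phase, in electronic energy, between the minima at the two ends of the path.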